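`C[Se@@:8](=[O:9])[CH2:3]/[CH:1]=[CH:2]/c1ccccc1`

Se8 carries a methyl group and the oxygen O9 and is bonded to the methylene carbon C3. C3 is joined to C1, and C1 is double-bonded to C2, which bears the phenyl ring. The reaction as drawn is `C[Se@@:8](=[O:9])[CH2:3]/[CH:1]=[CH:2]/c1ccccc1>>C[Se:8][O:9][C@@H:2](c1ccccc1)[CH:1]=[CH2:3]`. The step drawn here, read from left to right, is a [2,3]-sigmatropic rearrangement of an allylic sulfoxide or selenoxide (the Mislow-Evans type). C2-O9 forms and C3-Se8 breaks. C1-C3 rises to a double bond, C2-C1 drops to a single bond, and Se8-O9 drops to a single bond. The reacting atoms form a ring of five atoms at the transition state.

The forecaster reasoned that this shift would be intrinsically easy. It argued that the long and polar selenium-oxygen bond should make the oxygen a good nucleophile toward C2. The weak carbon-selenium bond would add to this ease, and the phenyl group on C2 should stabilize partial positive character at that carbon. The forecaster judged that trading the weak selenium-oxygen double bond and the carbon-selenium single bond for a strong carbon-oxygen single bond and a selenium-oxygen single bond would supply the driving force. Lost conjugation between the alkene and the phenyl ring should cost some energy, and the change to a monosubstituted terminal alkene should also be slightly unfavorable. The net step would still be clearly downhill.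

The level is ωB97M-V/def2-TZVP//B3LYP-D3(BJ)/def2-SVP in the gas phase and the energies are given in electronic energy, unless something else is named; a barrier is counted from the reactant at its lowest located minimum. How high is the climb? The calculation gives a barrier of 16.3 kcal/mol in electronic energy above the reactant at its lowest located minimum at ωB97M-V/def2-TZVP//B3LYP-D3(BJ)/def2-SVP in the gas phase. The blind forecast of 13.0 kcal/mol for the barrier in electronic energy above the reactant at its lowest located minimum at ωB97M-V/def2-TZVP//B3LYP-D3(BJ)/def2-SVP in the gas phase was 3.3 kcal/mol too low.

The other kinds of energy come next. With zero-point energy included, the step has a barrier of 15.8 kcal/mol in electronic energy with zero-point energy above the reactant at its lowest located minimum at ωB97M-V/def2-TZVP//B3LYP-D3(BJ)/def2-SVP in the gas phase. Enthalpy brings a barrier of 15.5 kcal/mol in enthalpy above the reactant at its lowest located minimum at ωB97M-V/def2-TZVP//B3LYP-D3(BJ)/def2-SVP in the gas phase. The harmonic treatment of free energy yields a barrier of 16.4 kcal/mol in free energy (harmonic, 1 atm) above the reactant at its lowest located minimum at ωB97M-V/def2-TZVP//B3LYP-D3(BJ)/def2-SVP in the gas phase. The other standard state brings a barrier of 16.4 kcal/mol in free energy (harmonic, 1 M) above the reactant at its lowest located minimum at ωB97M-V/def2-TZVP//B3LYP-D3(BJ)/def2-SVP in the gas phase. The treatment of low modes after Grimme places each vibration's entropy between that of a harmonic oscillator and that of a free rotor, closer to the rotor the softer the vibration, while zero-point energy and enthalpy stay harmonic. This treatment yields a barrier of 16.1 kcal/mol in free energy (low modes after Grimme, 1 atm) above the reactant at its lowest located minimum at ωB97M-V/def2-TZVP//B3LYP-D3(BJ)/def2-SVP in the gas phase. At the other standard state it gives a barrier of 16.1 kcal/mol in free energy (low modes after Grimme, 1 M) above the reactant at its lowest located minimum at ωB97M-V/def2-TZVP//B3LYP-D3(BJ)/def2-SVP in the gas phase.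

The count can start elsewhere too. Counted from the minimum at the reactant end of the path, the step has a barrier of 16.4 kcal/mol in electronic energy above the minimum at the reactant end of the path at ωB97M-V/def2-TZVP//B3LYP-D3(BJ)/def2-SVP in the gas phase.

The step ends with a -12.3 kcal/mol reaction energy in electronic energy between the minima at the two ends of the path at ωB97M-V/def2-TZVP//B3LYP-D3(BJ)/def2-SVP in the gas phase. The calculation also shows a -13.7 kcal/mol reaction energy in electronic energy between the minima at the two ends of the path at B3LYP-D3(BJ)/def2-SVP in the gas phase. The step further has a -12.4 kcal/mol reaction energy in electronic energy between the separate, relaxed molecules of the two sides at ωB97M-V/def2-TZVP//B3LYP-D3(BJ)/def2-SVP in the gas phase. The blind forecast of -14.0 kcal/mol for the reaction energy in electronic energy between the separate, relaxed molecules of the two sides at ωB97M-V/def2-TZVP//B3LYP-D3(BJ)/def2-SVP in the gas phase was 1.6 kcal/mol too low, which counts as a hit.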